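At the reactant end of the path stands `C=[N:8][N:9](C)[C:4](C)=[O:2]`, with every bond still as drawn. N8 carries a terminal methylene group through a double bond and is joined by a single bond to N9. N9 bears a methyl group and the acyl carbon C4, and C4 holds a methyl group and the carbonyl oxygen O2. The product is `C=[N:8][O:2]/[C:4](C)=[N:9]/C`, in which N8 is attached to O2 and no longer to N9. Reading one structure against the other gives the list of changes. O2-N8 forms. N8-N9 breaks. C4-N9 rises to a double bond, and C4-O2 drops to a single bond. The methylene-bearing nitrogen thus moves from one end of the amide unit to the other, and the four reacting atoms O2, C4, N9 and N8 make up a ring of four atoms at the transition state.

Several things are open. How high is the energy at the top of the path? Where in the course of the bond changes does the transition state lie? How do the two bonds at N8 stand there, the one to N9 and the one to O2? Do the changes run in a single sweep or in separate parts?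

Two conventions are needed for the answers. For the energies, energies are given in electronic energy at B3LYP-D3(BJ)/def2-SVP in the gas phase, unless something else is named, and a barrier is counted from the minimum at the reactant end of the path. For the bonds, the bond orders are of Wiberg's kind, in the IAO basis.

The two distances from N8 are the quantities to watch, one to the nitrogen it is attached to in the reactant and one to the oxygen across the ring. The calculation places a point in the opening part of the stretch: 25% into the stretch of the path in which the bonds change, the electronic energy at B3LYP-D3(BJ)/def2-SVP in the gas phase stands at 25.2 kcal/mol above the minimum at the reactant end of the path; O2-N8 is 2.40 Å long (bond order 0.02), N8-N9 is 1.58 Å long (0.92).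

The next thing to look at is the top of the energy profile, again with the same two contacts of N8 and their bond orders. According to the calculation, 68% into that stretch the energy stands at 71.1 kcal/mol; O2-N8 is 1.99 Å long (bond order 0.43), N8-N9 is 2.12 Å long (0.40). This point is the saddle point itself, and judged by how far the bond changes have come, the transition state is central. On the question of how the two bonds at N8 compare there, the calculation finds that N8-N9 is further along than O2-N8 at the transition state. As for the course of the whole path, along the path the bonds change in one stage.

What remains is the height of the climb as a single quantity. The path's own profile yields a barrier of 71.1 kcal/mol in electronic energy above the minimum at the reactant end of the path at B3LYP-D3(BJ)/def2-SVP in the gas phase. A single-point energy on the same geometries yields a barrier of 75.3 kcal/mol in electronic energy above the minimum at the reactant end of the path at ωB97M-V/def2-TZVP//B3LYP-D3(BJ)/def2-SVP in the gas phase.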